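Straight from the drawing: `C[N:1]([C:5](c1cccnc1)=[O:8])[SiH:3](C)C>>C/[N:1]=[C:5](\c1cccnc1)[O:8][SiH:3](C)C`. N1 carries three groups: a methyl group, the carbonyl carbon C5 and the silicon Si3. Si3 carries two methyl groups and one hydrogen on top of its bond to N1. C5 is double-bonded to O8, and its third neighbour is a pyridine ring, attached through the ring carbon that has one carbon between it and the ring nitrogen. The nitrogen N1 bears no hydrogen. The four atoms that matter form a chain: Si3, N1, C5, O8, with silicon at one end and the carbonyl oxygen at the other. Neither structure has a formal charge anywhere. Note to self: this is one step, one reactant going to one product, with no partner molecule. In it the silicon moves along that chain from nitrogen to oxygen: the Si3-O8 bond forms and the Si3-N1 bond breaks. N1-C5 rises to a double bond and C5-O8 drops to a single bond. In the product O8 bears the dimethylsilyl group, and the sole substituent on N1 beyond C5 is its methyl group.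

The numbers of 31 reactions of our own computing, each, as drawn, a 1,3-shift of a silyl group from nitrogen to oxygen, stand together on a card (a summary in numbers, counted over reactions of one class) of this reaction's class; all of them start from a carboxamide with a silyl group on nitrogen; in all they have 12 to 18 non-hydrogen atoms. The level is ωB97M-V/def2-TZVP//B3LYP-D3(BJ)/def2-SVP in the gas phase, the energies are electronic, and a barrier counts from the minimum at the reactant end of the path. The card's barriers have a median of 18.5 kcal/mol; eight of ten lie between 12.9 kcal/mol and 20.1 kcal/mol. Estimating each member by the median of all the others gives a mean absolute error of 2.6 kcal/mol, and 55% of the members come out within two kcal/mol. The card's estimate for this reaction, made without it, comes to 18.5 kcal/mol. This reaction's barrier from the calculation itself is 12.9 kcal/mol. Among the card's barriers this one lies at the lower edge of the span that holds eight of ten, within 0.1 kcal/mol of that end. Estimate and calculation lie 5.6 kcal/mol apart, the estimate too high; on the mean the card errs by 2.6 kcal/mol, so this miss is the larger. At the saddle point, for Si3-O8 the card's middle eight tenths run from 1.99 Å to 2.06 Å, the card's estimate is 2.04 Å, the calculated length 1.99 Å; for Si3-N1 the card's middle eight tenths run from 2.02 Å to 2.11 Å, the card's estimate is 2.09 Å, the calculated length 2.01 Å.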